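On seeing the two structures, the forecaster thought of a small three-atom unit adding across a ring alkene, closing a new five-membered ring fused to the imide. The forecaster reasoned that the carbon end of the three-atom unit should be the more nucleophilic end. It reasoned that both alkene carbons carry a carbonyl group, so that the alkene itself should select neither end. From this the forecaster expected the carbon-carbon contact at the saddle point to be the shorter of the two forming contacts. The forecaster argued that the two carbonyl groups should bring down the acceptor orbital of the alkene, and that this should keep the climb small. The forecaster also reasoned that two sigma bonds would be won at the cost of two pi bonds, so that the reaction should release much energy. On those grounds it expected an early saddle point with both forming bonds stretched beyond their product values.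

Now let us draw what we have on the board. The whole reaction is `[CH2:7]=[N+:8]=[N-:5].CC(C)N1C(=O)[CH:9]=[CH:6]C1=O>>CC(C)N1C(=O)[C@@H:9]2[CH2:7][N:8]=[N:5][C@@H:6]2C1=O`. To fix our names, partner A is `[CH2:7]=[N+:8]=[N-:5]`, which bears N5, C7 and N8, and partner B is `CC(C)N1C(=O)[CH:9]=[CH:6]C1=O`, which bears C6 and C9. Two bonds form, C7-C9 and N5-C6, and the reacting atoms make a ring of five atoms at the transition state. In the drawn structures C9-C6 drops to a single bond, and C7-N8 drops to a single bond as well. The isopropyl group on the imide nitrogen stays where it is, and so do both carbonyl groups.

We start with the geometry. As for the course of the path, the path runs in one stage. For the carbon-carbon contact the optimised saddle point has C7-C9 at 2.17 Å at the transition state, against C7-C9 at 1.54 Å at the product end of the path. The blind forecast of 2.20 Å for C7-C9 at the transition state is 0.03 Å longer than the calculated value and counts as a hit. We move to the nitrogen end of partner A, where the calculation finds N5-C6 at 2.40 Å, and then N5-C6 at 1.50 Å at the product end of the path. On this second contact, the blind forecast of 2.40 Å for N5-C6 at the transition state is exactly the calculated value and counts as a hit.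

How far have the bonds come? We need a convention before we answer: by bond order is meant the Wiberg bond order in the IAO basis, by charge the IAO charge, at B3LYP-D3(BJ)/def2-SVP. In that measure, C7-C9 has covered 38% of the way to its product bond order at the transition state, and N5-C6 has covered 25% of the way to its product bond order. Among the bonds already present, the saddle point shows C9-C6 with a bond order of 1.51 and C7-N8 with a bond order of 1.29. The calculation adds that on average the two forming bonds stand at 31% of their change in bond order. Concerning the position of the saddle point along the path, the blind forecast that the transition state would be early holds: this is an early transition state.

Which way does charge move between the two? At the level of the orbitals, the gap from the HOMO of partner A to the LUMO of partner B at B3LYP-D3(BJ)/def2-SVP, 3.4 eV, is smaller than the gap from the HOMO of partner B to the LUMO of partner A at B3LYP-D3(BJ)/def2-SVP, 6.1 eV. In the computed charges, partner A has given up 0.20 e of charge at the transition state, and partner B has taken up 0.20 e of charge at the transition state.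

That brings us to the energies, and again we settle a convention: unless something else is named, an energy here is an enthalpy at ωB97M-V/def2-TZVP on geometries from B3LYP-D3(BJ)/def2-SVP in the gas phase, and a barrier is counted from the separated molecules. We can take the climb apart into what each partner pays and what the pair gets back. In that analysis, the 15.8 kcal/mol of electronic energy to distort partner A, the 6.6 kcal/mol of electronic energy to distort partner B and the electronic interaction energy of -17.9 kcal/mol between them add up to the barrier of 4.5 kcal/mol in electronic energy above the separated molecules at B3LYP-D3(BJ)/def2-SVP in the gas phase. The product side comes out with a reaction energy of -36.5 kcal/mol in enthalpy between the separate, relaxed molecules of the two sides at ωB97M-V/def2-TZVP//B3LYP-D3(BJ)/def2-SVP in the gas phase. What does a surrounding medium do to the climb? For the nitrile medium, going from the gas phase to the SMD (solvation model based on density) continuum model of acetonitrile at B3LYP-D3(BJ)/def2-SVP, in electronic energy, lowers the barrier, counted from the separated molecules, by 1.9 kcal/mol. For the arene medium, going from the gas phase to the SMD (solvation model based on density) continuum model of toluene at B3LYP-D3(BJ)/def2-SVP, in electronic energy, moves the barrier, counted from the separated molecules, by 0.6 kcal/mol, which counts as about the same. The one number left to write on the board is the climb itself, for which the computation arrives at a 9.1 kcal/mol barrier in enthalpy above the separated molecules at ωB97M-V/def2-TZVP//B3LYP-D3(BJ)/def2-SVP in the gas phase. The blind forecast of 13.0 kcal/mol for the barrier in enthalpy above the separated molecules at ωB97M-V/def2-TZVP//B3LYP-D3(BJ)/def2-SVP in the gas phase lies 3.9 kcal/mol over the calculated value.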